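Which bonds change in `[H]/[O+:7]=[C-:1]/[C:2](=C)/[C:5](C)=N/C>>C=[C:2]=[C:1]([OH:7])/[C:5](C)=N/C`, and how large is the barrier of this step?

C1-C5 has to be made and C5-C2 has to be broken. A carbon-carbon bond forms, a carbon-carbon bond breaks, a carbon-carbon single bond becomes a double bond and a carbon-oxygen double bond becomes a single bond: this step and the other members of its class, steps that start from one molecule, taken from a public data set and computed anew, share this pattern of bonds. For the class it counts which bonds change and which of them share an atom, nothing else in the molecule; no member has more than 10 non-hydrogen atoms.

Start with the reactant as drawn. C1 carries a formal negative charge and has two neighbours: C2 through a single bond and O7 through a double bond. O7 carries the formal positive charge and bears the hydrogen. C2 is the branching atom: besides C1 it holds a methylene end through a double bond and C5 through a single bond. C5 is the carbon of an imine group; it bears a methyl group, and its double bond runs to a nitrogen that bears a second methyl group. In this step C5 passes from C2 to C1. At the saddle point C1, C2 and C5 form a three-membered ring, and O7 lies outside it. C1-O7 drops to a single bond, and C1-C2 rises to a double bond. The product carries no formal charges. New in it is a run of two double bonds, from the methylene end through C2 to C1, and C1 now bears a hydroxyl group and the imine carbon C5.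

B3LYP-D3(BJ)/def2-SVP, gas phase, for energies, geometries and harmonic frequencies alike; in this class one molecule passes through the saddle point, and both barriers count from the minimum at the reactant end of the path. At absolute zero the vibrations still hold energy, the zero-point energy; its change up to the saddle point corrects the electronic barrier. In electronic energy the barrier is 23.5 kcal/mol, with zero-point energy 21.8 kcal/mol: this step's correction comes to -1.7 kcal/mol. Among 46 steps of this class the correction runs from -1.9 kcal/mol to -0.7 kcal/mol in four cases of five, with -1.1 kcal/mol as its median; the step told here lies inside that range. Taking 1.1 kcal/mol off the electronic barrier of each of these steps gave the one with zero-point energy to within 0.8 kcal/mol in at least four cases in five: the margin to keep. Checked on this step itself: 22.4 kcal/mol from the rule, 21.8 kcal/mol from the calculation, a distance of 0.6 kcal/mol, inside the margin.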